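In `CC(C)/[CH:2]=[S+:4]/[O-:1]`, C2 carries an isopropyl group and one hydrogen and is double-bonded to S4. S4 also carries O1, with a formal plus charge on S4 and a formal minus charge on O1. In `CC(C)(C)[C:3]#[CH:7]`, C3 carries a tert-butyl group and C7 carries one hydrogen, with a triple bond between them. The product is `CC(C)[C@H:2]1[S:4][O:1][CH:7]=[C:3]1C(C)(C)C`. The step drawn here, read from left to right, is a 1,3-dipolar cycloaddition of a sulfine (a thiocarbonyl oxide) to an alkyne. Two bonds form, C2-C3 and O1-C7, C2-S4 drops to a single bond, and C3-C7 drops to a double bond. The ring of the product has five atoms, with the isopropyl group on C2 next to the tert-butyl group on C3.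

All of this comes from the drawing. Before any barrier can be quoted, a sceptic has to ask what the word refers to. Which kind of energy is meant? Counted from where? Computed with which method? How far apart do the answers lie for one and the same saddle point?

Energies are given in electronic energy at ωB97M-V/def2-TZVP//B3LYP-D3(BJ)/def2-SVP in the gas phase, unless something else is named, and a barrier is counted from the separated molecules. On that convention, the step has a 25.9 kcal/mol barrier in electronic energy above the separated molecules at ωB97M-V/def2-TZVP//B3LYP-D3(BJ)/def2-SVP in the gas phase. What does zero-point energy do to that figure? The calculation arrives at a 27.1 kcal/mol barrier in electronic energy with zero-point energy above the separated molecules at ωB97M-V/def2-TZVP//B3LYP-D3(BJ)/def2-SVP in the gas phase. Enthalpy is the next kind to examine. The enthalpy of activation is the enthalpy of the saddle point minus the enthalpy of the separated molecules, with zero-point and thermal terms on top of the electronic energy. For this step the climb comes out as a 26.6 kcal/mol barrier in enthalpy above the separated molecules at ωB97M-V/def2-TZVP//B3LYP-D3(BJ)/def2-SVP in the gas phase.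

Further decisions come next, and each has to be named before a number means anything. The harmonic treatment yields a 39.9 kcal/mol barrier in free energy (harmonic, 1 atm) above the separated molecules at ωB97M-V/def2-TZVP//B3LYP-D3(BJ)/def2-SVP in the gas phase. The treatment of low modes is the next choice, and it brings a 40.4 kcal/mol barrier in free energy (low modes after Grimme, 1 atm) above the separated molecules at ωB97M-V/def2-TZVP//B3LYP-D3(BJ)/def2-SVP in the gas phase. The standard state is the final choice. Changing it in the harmonic treatment leaves a 38.0 kcal/mol barrier in free energy (harmonic, 1 M) above the separated molecules at ωB97M-V/def2-TZVP//B3LYP-D3(BJ)/def2-SVP in the gas phase. Changing it with the low modes treated as before leaves a 38.5 kcal/mol barrier in free energy (low modes after Grimme, 1 M) above the separated molecules at ωB97M-V/def2-TZVP//B3LYP-D3(BJ)/def2-SVP in the gas phase.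

Do the same geometries give the same number with other methods? With the saddle point and the minima on both sides kept as optimised at B3LYP-D3(BJ)/def2-SVP, the barrier in electronic energy above the separated molecules in the gas phase comes to 14.9 kcal/mol at B3LYP-D3(BJ)/def2-SVP, 26.4 kcal/mol at M06-2X/def2-TZVP, 19.6 kcal/mol at ωB97X-D/def2-SVP and 25.9 kcal/mol at ωB97M-V/def2-TZVP. Taken one at a time, in electronic energy in the gas phase, the change from B3LYP-D3(BJ)/def2-SVP to M06-2X/def2-TZVP//B3LYP-D3(BJ)/def2-SVP raises the barrier, counted from the separated molecules, by 11.5 kcal/mol. Beside that stands the second comparison: in electronic energy in the gas phase, the change from B3LYP-D3(BJ)/def2-SVP to ωB97X-D/def2-SVP//B3LYP-D3(BJ)/def2-SVP raises the barrier, counted from the separated molecules, by 4.8 kcal/mol.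

One question remains: does a surrounding continuum move the number? Going from the gas phase to a conductor-like polarizable continuum model of acetonitrile at B3LYP-D3(BJ)/def2-SVP, in electronic energy, raises the barrier, counted from the separated molecules, by 3.1 kcal/mol. Next, going from the gas phase to the SMD (solvation model based on density) continuum model of acetonitrile at B3LYP-D3(BJ)/def2-SVP, in electronic energy, raises the barrier, counted from the separated molecules, by 2.8 kcal/mol. The other medium comes in the same two models. Going from the gas phase to a conductor-like polarizable continuum model of toluene at B3LYP-D3(BJ)/def2-SVP, in electronic energy, raises the barrier, counted from the separated molecules, by 1.7 kcal/mol. Finally, going from the gas phase to the SMD (solvation model based on density) continuum model of toluene at B3LYP-D3(BJ)/def2-SVP, in electronic energy, raises the barrier, counted from the separated molecules, by 2.0 kcal/mol.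

Where does the step lead? The path ends with a reaction energy of -55.9 kcal/mol in electronic energy between the minima at the two ends of the path at B3LYP-D3(BJ)/def2-SVP in the gas phase. The ring closure comes with a reaction energy of -45.8 kcal/mol in electronic energy between the minima at the two ends of the path at ωB97M-V/def2-TZVP//B3LYP-D3(BJ)/def2-SVP in the gas phase.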